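`FC(F)(F)O/[C:7](=[CH:9]/[CH:6]=[CH2:2])[CH:4]=[CH2:1]`

Notes for later. The trifluoromethoxy group sits on C7, bound through its oxygen, and C7 carries no hydrogen. The neighbours of C7 are C4 and C9, each with one hydrogen and no other group. C9 is bonded on to C6, which also has one hydrogen. The two chain ends, C1 and C2, are methylene ends with nothing else on them. The step, labelled: `FC(F)(F)O/[C:7](=[CH:9]/[CH:6]=[CH2:2])[CH:4]=[CH2:1]>>FC(F)(F)O[C:7]1=[CH:4][CH2:1][CH2:2][CH:6]=[CH:9]1`. The step drawn here, read from left to right, is a 6 pi electrocyclic ring closure. The reactant, `[CH2:2]=[CH:6]/[CH:9]=[C:7](\[CH:4]=[CH2:1])OC(F)(F)F`, is an open chain of six carbons running C1, C4, C7, C9, C6, C2. Its three double bonds lie between C1 and C4, between C7 and C9, and between C6 and C2, with the single bonds C7-C4 and C6-C9 in between. Across the C9-C7 double bond, as drawn, C4 and C6 stand cis to each other, and the oxygen stands trans to C6. C2-C1 forms, joining the two methylene ends, so a ring closes. C4-C1 drops to a single bond. C2-C6 drops to a single bond. C9-C7 drops to a single bond. C7-C4 rises to a double bond, and C6-C9 rises to a double bond. The product, `FC(F)(F)O[C:7]1=[CH:4][CH2:1][CH2:2][CH:6]=[CH:9]1`, is a six-membered carbon ring whose new bond is C2-C1, with C1 and C2 as adjacent methylene carbons and the trifluoromethoxy group on C7, a ring carbon of the C7-C4 double bond. The group itself is untouched. The geometries come from B3LYP-D3(BJ)/def2-SVP; the barriers, electronic energies in the gas phase, count from the reactant at its lowest located minimum. From B3LYP/def2-SVP to B3LYP-D3(BJ)/def2-SVP this step's barrier goes from 28.4 kcal/mol to 26.9 kcal/mol: by -1.5 kcal/mol. In its class, 171 steps computed alike, the same change comes to -1.5 kcal/mol in the median and to between -3.3 kcal/mol and -1.0 kcal/mol in eight of ten: this step lies inside that span. In eight of ten or more of these steps the class's median, added to the barrier at B3LYP/def2-SVP, gave the barrier at B3LYP-D3(BJ)/def2-SVP to within 1.8 kcal/mol: on a next step of the class computed alike allow for that much. For this step the sum is 26.9 kcal/mol and the barrier at B3LYP-D3(BJ)/def2-SVP 26.9 kcal/mol: 0.0 kcal/mol apart, within the allowance.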